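`O=C1O[CH2:6][C@@H:4]1[NH2:11]>>[O-]C(O[CH3:6])=[C+:4][NH2:11]` and `C/C(=N\N)[CH2:8][C:9]#[N:2]>>C/C(=N\N)[CH2:8][N+:2]#[C-:9]` are the first reaction and the second reaction of this comparison; each is an isomerisation in which a single molecule rearranges into a single product of the same composition.

The first reaction starts from `O=C1O[CH2:6][C@@H:4]1[NH2:11]`. The molecule is a lactone with a four-membered ring made of the carbonyl carbon, the ring oxygen, a methylene carbon and a carbon that carries an amino group. In the labelled drawing the methylene carbon is C6, the amino-bearing carbon is C4 and the amino nitrogen is N11; the one hydrogen on C4 is called H4 here. C4 is a stereocentre: it is bonded to four different partners, namely H4, N11, C6 and the carbonyl carbon. Two bonds break and one forms. C4-C6 breaks, which opens the ring. C4-H4 breaks and C6-H4 forms: the hydrogen leaves one carbon of the broken ring bond and ends on the other. At the transition state three of the four named atoms, H4, C4 and C6, form a ring, and N11 stands outside it. The product `[O-]C(O[CH3:6])=[C+:4][NH2:11]` is an open chain. C6 now carries three hydrogens and is a methyl group on the former ring oxygen. C4 has kept N11 and the former carbonyl carbon, is drawn with a double bond to that carbon and bears a formal positive charge; the former carbonyl oxygen is drawn singly bonded with a formal negative charge. The stereocentre is gone.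

All barriers here stand at ωB97M-V/def2-TZVP on geometries from B3LYP-D3(BJ)/def2-SVP in the gas phase; each barrier is counted from the minimum at the reactant end of the path. Zero-point and thermal terms come from a frequency calculation at B3LYP-D3(BJ)/def2-SVP, at 298.15 K. The first reaction's barrier in kcal/mol: electronic energy 59.2; with zero-point energy 55.5; enthalpy 55.5; free energy (harmonic, 1 atm) 55.4; free energy (low modes after Grimme, 1 M) 55.4.

The second reaction starts from `C/C(=N\N)[CH2:8][C:9]#[N:2]`. The molecule is an open chain built around a hydrazone: a central carbon is doubly bonded to a nitrogen that carries an amino group, and it bears a methyl group on one side and a cyanomethyl group on the other. The methylene carbon of the cyanomethyl group is C8, the cyano carbon is C9 and the cyano nitrogen is N2. One bond breaks and one forms. C8-C9 breaks and C8-N2 forms. The two-atom unit of C9 and N2 is attached to the methylene carbon through carbon in the reactant and through nitrogen in the product. The triple bond between C9 and N2 is drawn on both sides of the arrow. In the product `C/C(=N\N)[CH2:8][N+:2]#[C-:9]` the nitrile has become an isonitrile: N2 has two neighbours and a formal positive charge, and C9 is terminal and bears a formal negative charge. The hydrazone, its amino group and the methyl group are drawn alike on both sides, and every hydrogen stays on the atom that held it.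

The second reaction's barrier in kcal/mol: electronic energy 58.4; with zero-point energy 56.4; enthalpy 56.5; free energy (harmonic, 1 atm) 56.3; free energy (low modes after Grimme, 1 M) 56.2. Moving the standard state from 1 atm to 1 M leaves both free-energy barriers as they are: in each reaction one species goes in and one saddle point comes out. What is left of the last step once the standard state is set aside, 0.0 in the first reaction and -0.1 kcal/mol in the second, is the low modes' treatment after Grimme.

Read off the drawings, the two reactions share several features. Each breaks a carbon-carbon bond at a methylene carbon, each keeps all its atoms in one product, each product is drawn with a pair of opposite formal charges where the reactant has none, and each molecule holds an amino group. They also part in many respects. The first reaction opens a ring, while the second begins and ends with an open chain. The lactone contains two oxygen atoms and one nitrogen; the hydrazone contains three nitrogen atoms and is free of oxygen. The amino group sits on carbon in the lactone and on nitrogen in the hydrazone. Two bonds break and one forms in the ring opening; one breaks and one forms in the nitrile rearrangement. The methylene carbon of the lactone becomes a methyl group; that of the nitrile stays a methylene group bonded to a new partner.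

On the question of which atoms take part, one or more of the bonds that form or break in the first reaction end at a hydrogen atom, in the second reaction none does; both start from one molecule and end as one. For the hydrogen shift and the cyano migration in turn, adding zero-point energy moves the first reaction's barrier by -3.7 and the second reaction's by -2.0 kcal/mol: the first reaction's step is the lower by 1.7 kcal/mol. With two hydrogens on the amino group, two on the methylene carbon and one on the amino-bearing carbon in the lactone, and three on the methyl group, two on the amino group and two on the methylene carbon in the hydrazone, the first reaction has five modes above 2,500 cm-1 in the reactant and four at the saddle point; the second has seven and seven; in both the first count equals the number of bonds to hydrogen atoms. C4-H4 is the bond to hydrogen that breaks in the ring opening, and of the two zero-point steps the modes above 2,500 cm-1 give -4.3 in the first reaction and +0.4 kcal/mol in the second, 4.7 kcal/mol apart, the lower in the first reaction; all other modes together give +0.6 in the first and -2.4 kcal/mol in the second. The zero-point step is the lower where a hydrogen is among the atoms whose bonds form or break, as in 79 of 100 pairs of this kind. The modes above 2,500 cm-1 are the stretches of the bonds to hydrogen; in the first reaction the one such bond that breaks has no stretch of that kind at the saddle point: it has become the motion over the barrier, which carries no zero-point energy: so the first reaction's barrier with zero-point energy falls. For the ring opening of the amino lactone, the first reaction's zero-point step, -3.7 kcal/mol, lies between the first and the last tenth of the 830 reactions from one molecule, where a hydrogen goes from carbon to carbon: median -3.7, first and last tenth -5.2 and -2.7 kcal/mol. In the nitrile rearrangement of the hydrazone, the second reaction's zero-point step, -2.0 kcal/mol, lies between the first and the last tenth of the 5,257 reactions from one molecule with no hydrogen among the atoms whose bonds form or break: median -1.9, first and last tenth -3.3 and -0.8 kcal/mol. Across ring opening and nitrile rearrangement, the two barriers lie within 1.0 kcal/mol of each other at both ends of the series, in electronic energy and in free energy (low modes after Grimme, 1 M).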